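Which bonds have to be made and broken in `N#CCC[CH2:7][C:4](=O)[CH:8]=[N+:6]=[N-:2]>>N#CCC[CH2:7][CH:8]=[C:4]=O.[N:6]#[N:2]`? C7-C8 forms, and C7-C4 and C8-N6 break. C4-C8 rises to a double bond, and N6-N2 rises to the triple bond of `N#N`. The cyano group at the far end of the chain carries no label and appears in none of these changes. The step drawn here, read from left to right, is a Wolff rearrangement.

How high is the saddle point of this step? And when somebody quotes that height, what exactly is being quoted: which kind of energy, counted from which structure, at which level, in which medium? A number has to come with those terms attached. Energies are given in electronic energy at ωB97M-V/def2-TZVP//B3LYP-D3(BJ)/def2-SVP in the gas phase, unless something else is named, and a barrier is counted from the reactant at its lowest located minimum. The step then has a barrier of 36.4 kcal/mol in electronic energy above the reactant at its lowest located minimum at ωB97M-V/def2-TZVP//B3LYP-D3(BJ)/def2-SVP in the gas phase.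

Is bare electronic energy the right quantity to ask about? Each kind of energy has to be checked in turn. Zero-point energy is the vibrational energy that a molecule keeps even in its lowest vibrational state. With this term included, the step shows a barrier of 32.5 kcal/mol in electronic energy with zero-point energy above the reactant at its lowest located minimum at ωB97M-V/def2-TZVP//B3LYP-D3(BJ)/def2-SVP in the gas phase.

What about enthalpy? The calculation arrives at a barrier of 33.3 kcal/mol in enthalpy above the reactant at its lowest located minimum at ωB97M-V/def2-TZVP//B3LYP-D3(BJ)/def2-SVP in the gas phase.

And free energy? Here the step has a barrier of 31.0 kcal/mol in free energy (harmonic, 1 atm) above the reactant at its lowest located minimum at ωB97M-V/def2-TZVP//B3LYP-D3(BJ)/def2-SVP in the gas phase.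

Does the treatment of the low modes matter? That treatment brings a barrier of 31.4 kcal/mol in free energy (low modes after Grimme, 1 atm) above the reactant at its lowest located minimum at ωB97M-V/def2-TZVP//B3LYP-D3(BJ)/def2-SVP in the gas phase.

What remains is the standard state. The low-mode treatment at the other standard state yields a barrier of 31.4 kcal/mol in free energy (low modes after Grimme, 1 M) above the reactant at its lowest located minimum at ωB97M-V/def2-TZVP//B3LYP-D3(BJ)/def2-SVP in the gas phase.

Now hold the structures fixed and change the method. What happens to the number? On the geometries optimised at B3LYP-D3(BJ)/def2-SVP, the saddle point's and those of the minima on both sides, the barrier in electronic energy above the reactant at its lowest located minimum in the gas phase comes to 46.5 kcal/mol at B3LYP-D3(BJ)/def2-SVP, 42.9 kcal/mol at B3LYP/6-31G(d), 40.7 kcal/mol at B3LYP-D3(BJ)/def2-TZVP, 45.7 kcal/mol at PBE0-D3(BJ)/def2-TZVP and 36.4 kcal/mol at ωB97M-V/def2-TZVP.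

What does a surrounding continuum do to the saddle point? Going from the gas phase to a conductor-like polarizable continuum model of acetonitrile at B3LYP-D3(BJ)/def2-SVP, in electronic energy, lowers the barrier, counted from the reactant at its lowest located minimum, by 1.6 kcal/mol. With the second medium of the calculation, going from the gas phase to a conductor-like polarizable continuum model of toluene at B3LYP-D3(BJ)/def2-SVP, in electronic energy, moves the barrier, counted from the reactant at its lowest located minimum, by 0.9 kcal/mol, which counts as about the same.

Where does the step lead, once `N#CCCCC=C=O` and `N#N` have formed? The step has a reaction energy of -33.3 kcal/mol in electronic energy between the minima at the two ends of the path at ωB97M-V/def2-TZVP//B3LYP-D3(BJ)/def2-SVP in the gas phase. The calculation also shows a reaction energy of -22.8 kcal/mol in electronic energy between the minima at the two ends of the path at B3LYP-D3(BJ)/def2-SVP in the gas phase.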